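Start with the ring of atoms in which the bonds change, and read it off the reaction as drawn: `C[N+:6](=[CH2:2])[CH2-:5].CCC[CH:7]=[CH2:1]>>CCC[C@H:7]1[CH2:5][N:6](C)[CH2:2][CH2:1]1`. The step drawn here, read from left to right, is a 1,3-dipolar cycloaddition of an azomethine ylide to an alkene. What do you have on the left? The ylide `[CH2:2]=[N+:6]([CH2-:5])C` has a double bond from N6 to C2, a positive charge on N6 and a negative charge on C5, and N6 also carries a methyl group. The alkene `[CH2:1]=[CH:7]CCC` is pentene: its double bond joins C1, a methylene end, to C7, which carries the propyl group. And on the right? You have one neutral molecule, `CCC[C@@H:7]1[CH2:1][CH2:2][N:6](C)[CH2:5]1`, a pyrrolidine whose ring of five atoms runs C5, N6, C2, C1, C7. Which bonds are new? There are two: C2-C1 forms, and C5-C7 forms and closes the ring. What is gone? The two double bonds: C2-N6 drops to a single bond and C1-C7 drops to a single bond. The formal charges on N6 and C5 are gone as well. C7 is a stereocentre in the product as drawn. Both reaction energies are differences between the separate, relaxed molecules of the two sides, product side less reactant side; the class is one in which two molecules become one; the level is B3LYP-D3(BJ)/def2-SVP in the gas phase, for geometries and harmonic frequencies too; free energies are for ideal gases at 298.15 K, each species at 1 atm. The electronic reaction energy of this step, -69.4 kcal/mol, becomes -50.2 kcal/mol in free energy: the correction amounts to +19.2 kcal/mol. Two molecules end as one, so free motion has turned into vibration: the entropy term alone comes to +14.5 kcal/mol; zero-point energy and thermal enthalpy make up the other +4.7 kcal/mol of the correction. Across all classes, over 22,021 computed steps in which two molecules become one (none larger than 28 non-hydrogen atoms), the correction has a median of +18.1 kcal/mol, and four in five lie between +16.1 kcal/mol and +19.7 kcal/mol; so a step of no known class is estimated by its electronic reaction energy plus 18.1 kcal/mol, with 2.0 kcal/mol as the margin. The margin is too narrow for some kinds of joining, though, whose correction is only about 15 kcal/mol. Among 449 counted steps of this class the median correction is +18.7 kcal/mol; +17.6 kcal/mol to +19.7 kcal/mol holds four in five; the step told here stands inside that range. For a further step of the class: add 18.7 kcal/mol to its electronic reaction energy to obtain the one in free energy; margin 1.1 kcal/mol, that range's farthest reach from its median; such a margin covers the correction alone and says nothing of how accurate either reaction energy is. On this step the coarser rule gives -51.3 kcal/mol against -50.2 kcal/mol computed: 1.1 kcal/mol apart, inside the coarser rule's margin of 2.0 kcal/mol. The class's rule on this step: -69.4 kcal/mol plus 18.7 kcal/mol gives -50.7 kcal/mol, 0.5 kcal/mol from the computed -50.2 kcal/mol, inside the class's margin of 1.1 kcal/mol; the nearer estimate is the class's.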